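`C/[N+:2]([CH2-:9])=[CH:1]/c1ccccc1.CC(=O)[C:3]#[CH:5]`

A phenyl group and one hydrogen sit on C1 of the ylide `C/[N+:2]([CH2-:9])=[CH:1]/c1ccccc1`, a methyl group sits on N2, and C9 is a methylene end with two hydrogens. In the alkyne `CC(=O)[C:3]#[CH:5]` an acetyl group sits on C3 and one hydrogen on C5. The product drawn for this pair is `CC(=O)[C:3]1=[CH:5][C@@H:1](c2ccccc2)[N:2](C)[CH2:9]1`. The step drawn here, read from left to right, is a 1,3-dipolar cycloaddition of an azomethine ylide to an alkyne. The ylide spans three atoms, C1, N2 and C9, with a formal positive charge on N2 and a formal negative charge on C9. N2 links the two carbon ends, and the C1-N2 double bond is drawn with the phenyl group on C1 trans to the methyl group on N2. The alkyne contributes two carbons, C3 and C5, joined by a triple bond. Two bonds form: C1-C5, between the phenyl-bearing carbon and the hydrogen-bearing alkyne carbon, and C9-C3, between the methylene end and the acetyl-bearing alkyne carbon. C1-N2 drops to a single bond, and C5-C3 drops from a triple to a double bond. C1, N2, C9, C3 and C5 are the reacting atoms, and at the saddle point they form a ring of five atoms. What is new in the product is a ring of five atoms, one nitrogen and four carbons, with the double bond C5-C3 inside it, a stereocentre at C1, drawn as one configuration, and no formal charge on N2 or C9. Gas phase, electronic energies, barriers from the complex of the two partners; the geometries come from B3LYP-D3(BJ)/def2-SVP. The two molecules first bind to a complex that lies 2.9 kcal/mol below them at B3LYP/def2-SVP; from the separated molecules the saddle point stands at 1.4 kcal/mol: the barriers here count from the complex, where the climb starts. The depth of the complex is no sharp number here: in a double-zeta basis close partners borrow each other's basis functions, and that lowers both the complex and the transition state by a few kcal/mol against the separated molecules. From B3LYP/def2-SVP to B3LYP-D3(BJ)/def2-SVP this step's barrier goes from 4.3 kcal/mol to 2.9 kcal/mol: by -1.4 kcal/mol. Its class, 137 steps computed alike, has a median of -2.2 kcal/mol for that change, with eight of ten from -2.9 kcal/mol to -1.2 kcal/mol: this step lies inside that span. What to allow for on a next step of this class computed alike: 1.0 kcal/mol around the barrier at B3LYP/def2-SVP with the class's median added, as in eight of ten or more of these steps. For this step too the sum came within the allowance: 2.1 kcal/mol, 0.8 kcal/mol from its barrier at B3LYP-D3(BJ)/def2-SVP; with nothing added the two barriers lie 1.4 kcal/mol apart; this step is one of the 137 steps counted.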